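In `C[c:9]1[n:3][n:4][cH:7][n:11][n:10]1`, C9 carries a methyl group and C7 carries a hydrogen. In `CCO[C:5]#[CH:8]`, C5 carries an ethoxy group and C8 carries a hydrogen. The first molecule is a six-membered ring of four nitrogen atoms and two carbon atoms. The step is drawn as `C[c:9]1[n:3][n:4][cH:7][n:11][n:10]1.CCO[C:5]#[CH:8]>>CCO[C:5]1=[CH:8][C@H:7]2[N:4]=[N:3][C@:9]1(C)[N:10]=[N:11]2`. The step drawn here, read from left to right, is a Diels-Alder reaction of an azine with an alkyne. Two bonds form, C9-C5 and C7-C8. N3-N4 and N10-N11 each rise to a double bond.

What should these structures lead one to expect for the climb? The forecaster reasoned that the ethoxy group would push electron density onto C8. It reasoned that C8 would be the nucleophilic end of the alkyne. It reasoned that C7 should be the more electrophilic ring carbon. The forecaster concluded that this donor-acceptor match would lower the barrier compared with an unactivated alkyne.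

What should the whole step release? The forecaster reasoned that two strong carbon-carbon sigma bonds would replace one alkyne pi bond and the pi system of the ring. It expected the loss of that ring system to cost little. It thought the bicyclic adduct would give back some of the gain. The forecaster concluded that the step should be clearly downhill.

How high is the climb to the saddle point? For everything that comes next, the level is ωB97M-V/def2-TZVP//B3LYP-D3(BJ)/def2-SVP in the gas phase, the energies are given in electronic energy and a barrier is counted from the separated molecules, unless something else is named. The calculation gives an 18.7 kcal/mol barrier at ωB97M-V/def2-TZVP//B3LYP-D3(BJ)/def2-SVP in the gas phase, in electronic energy, above the separated molecules. The blind forecast of 16.0 kcal/mol for the barrier in electronic energy above the separated molecules at ωB97M-V/def2-TZVP//B3LYP-D3(BJ)/def2-SVP in the gas phase proved 2.7 kcal/mol too low.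

What if the count starts from the complex of the two partners? From there the climb comes out as a 24.6 kcal/mol barrier at ωB97M-V/def2-TZVP//B3LYP-D3(BJ)/def2-SVP in the gas phase, in electronic energy, above the complex of the two partners. The gap between the two zeros can also be read at the level of the geometries. Counted from the complex of the two partners the barrier in electronic energy at B3LYP-D3(BJ)/def2-SVP in the gas phase is 8.4 kcal/mol higher than counted from the separated molecules. One caution: in a basis of this size each partner borrows the other's basis functions once the two are close, which lowers the complex and the transition state by a few kcal/mol against the separated molecules (basis-set superposition).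

What do other levels make of the same structures? Level after level on the same structures (the saddle point and the minima on both sides, from B3LYP-D3(BJ)/def2-SVP), the barrier in electronic energy above the separated molecules in the gas phase reads 12.2 kcal/mol at B3LYP-D3(BJ)/def2-SVP, 15.8 kcal/mol at B3LYP-D3(BJ)/def2-TZVP, 16.7 kcal/mol at M06-2X/6-311+G(d,p), 9.6 kcal/mol at PBE0-D3(BJ)/def2-SVP and 18.7 kcal/mol at ωB97M-V/def2-TZVP. Take the level of the geometries as the reference. Only the basis set changes in the first comparison: in electronic energy in the gas phase, the change from B3LYP-D3(BJ)/def2-SVP to B3LYP-D3(BJ)/def2-TZVP//B3LYP-D3(BJ)/def2-SVP raises the barrier, counted from the separated molecules, by 3.6 kcal/mol. The next comparison changes functional and basis set: in electronic energy in the gas phase, the change from B3LYP-D3(BJ)/def2-SVP to M06-2X/6-311+G(d,p)//B3LYP-D3(BJ)/def2-SVP raises the barrier, counted from the separated molecules, by 4.5 kcal/mol. With the basis set kept, in electronic energy in the gas phase, the change from B3LYP-D3(BJ)/def2-SVP to PBE0-D3(BJ)/def2-SVP//B3LYP-D3(BJ)/def2-SVP lowers the barrier, counted from the separated molecules, by 2.6 kcal/mol.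

Where does the step lead? The path ends with a reaction energy of -41.7 kcal/mol at ωB97M-V/def2-TZVP//B3LYP-D3(BJ)/def2-SVP in the gas phase, in electronic energy, between the minima at the two ends of the path. The geometry's own level gives a reaction energy of -39.0 kcal/mol at B3LYP-D3(BJ)/def2-SVP in the gas phase, in electronic energy, between the minima at the two ends of the path. The step carries a reaction energy of -48.8 kcal/mol at ωB97M-V/def2-TZVP//B3LYP-D3(BJ)/def2-SVP in the gas phase, in electronic energy, between the separate, relaxed molecules of the two sides. The blind forecast of -25.0 kcal/mol for the reaction energy in electronic energy between the separate, relaxed molecules of the two sides at ωB97M-V/def2-TZVP//B3LYP-D3(BJ)/def2-SVP in the gas phase proved 23.8 kcal/mol too high.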